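I start with what is drawn. One molecule is `CC(=O)O`, with labels `C[C:6](O)=[O:3]`. C6 is the carbonyl carbon. It carries a methyl group, a hydroxyl group and the doubly bonded oxygen O3. The other molecule is `OC#CO`, with labels `O[C:8]#[C:4]O`. C8 and C4 are the two carbons of the triple bond, and each bears one hydroxyl group. The product is `CC1(O)OC(O)=C1O`.

Now the bonds. C6-C8 forms. O3-C4 forms. C6-O3 drops to a single bond. C4-C8 drops to a double bond. The four reacting atoms end up as a ring of four atoms, and they already make such a ring at the transition state.

Before any number, I go through what a forecaster expected who saw only these structures. The forecaster reasoned that a symmetric closure of this four-membered ring should be unfavourable, so the transition state should be uneven and polarised. The two hydroxyl groups were expected to make the triple bond the nucleophilic partner. The carbonyl carbon was expected to be the electrophilic site, somewhat weakened by its own hydroxyl group. So the main motion should be attack of an alkyne carbon on the carbonyl carbon. Positive charge should then build on the other alkyne carbon, where its hydroxyl group might stabilise it. The carbonyl oxygen should turn alkoxide-like and close onto that carbon afterwards. From this the forecaster expected the carbon-carbon distance to be the shorter of the two at the transition state, and the carbon-oxygen distance to stay longer. The barrier should be substantial but softened by the push and pull of the substituents. With one bond developed and the other hardly started, the forecaster placed the transition state centrally.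

Now the calculation. The level is B3LYP-D3(BJ)/def2-SVP, in the gas phase. I ask about the shape of the path: the path runs in one stage. I ask about the sequence: along the path C6-C8 changes before O3-C4. The geometry of the saddle point shows C6-C8 at 1.67 Å and O3-C4 at 2.26 Å at the transition state. For scale, this level gives C6-C8 at 1.53 Å at the product end of the path and O3-C4 at 1.37 Å. The bond orders come next: the Wiberg bond order (IAO basis) of C6-C8 at the transition state, 0.65, is larger than that of O3-C4, 0.13. As progress, C6-C8 has come 69% of the way from its reactant to its product Wiberg bond order at the transition state, and O3-C4 has come 13% of the way from its reactant to its product Wiberg bond order. This level gives a mean progress of 41% over the two forming bonds (by Wiberg bond order).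

What about the charges? On the oxygen I find an IAO charge of -0.45 e on O3 at the reactant end of the path and then an IAO charge of -0.70 e on O3 at the transition state. On the alkyne carbon that it will meet I find an IAO charge of 0.05 e on C4 at the reactant end of the path and then an IAO charge of 0.28 e on C4 at the transition state.

Then the energy, the quantity asked for. This level gives a barrier of 51.0 kcal/mol in electronic energy above the complex of the two partners. Across the whole step it gives a reaction energy of -6.6 kcal/mol in electronic energy.

Now I take the guesses one at a time. On the carbon-carbon distance: the blind forecast of 2.05 Å for C6-C8 at the transition state came out 0.38 Å too long. On the carbon-oxygen distance: the forecast of 2.35 Å for O3-C4 came out 0.09 Å too long, which counts as a hit. On the place of the saddle point along the path: the blind forecast that the transition state would be central holds: the transition state is central. On the height of the climb: the blind forecast of 30.0 kcal/mol for the barrier in electronic energy above the complex of the two partners came out 21.0 kcal/mol too low.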